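What does the step `C[N:8](C)[CH2:1][CH2:9][C:5]#N>>[CH2:9]=[CH2:1].C[N:8](C)[C:5]#N` do to a two-carbon chain that bears a dimethylamino group on C1 and a cyano group on C9?

A class here gathers steps in which the same bonds change; in this step a carbon-nitrogen bond forms, a carbon-carbon bond breaks, a carbon-nitrogen bond breaks and a carbon-carbon single bond becomes a double bond; its fellow members are steps that start from one molecule, from two public data sets, recomputed here. The sorting looks at the changing bonds and at which of them share an atom, at nothing beyond in the molecule; the members hold up to 10 non-hydrogen atoms.

The reactant `C[N:8](C)[CH2:1][CH2:9][C:5]#N` is an open chain with no ring. Its two methylene carbons, C1 and C9, are joined by a single bond. C1 is bonded to N8, the nitrogen of the dimethylamino group, which also carries two methyl groups, and N8 has three carbon neighbours and no formal charge. C9 is bonded to C5, the carbon of the cyano group, and C5 carries a triple bond to its nitrogen. N8 and C5 stand at the two ends of the sequence N8, C1, C9, C5 and share no bond in the reactant. In the step, C1-N8 breaks, C9-C5 breaks and N8-C5 forms, and at the saddle point the reacting atoms form a ring of four atoms. C1-C9 rises to a double bond in ethene `C=C`, with two hydrogens on each carbon. In dimethylcyanamide `C[N:8](C)[C:5]#N`, N8 bears the cyano carbon C5 and the two methyl groups.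

In this class one molecule passes through the saddle point; level, geometries and harmonic frequencies: B3LYP-D3(BJ)/def2-SVP, gas phase; both barriers count from the minimum at the reactant end of the path. At absolute zero the vibrations still hold energy, the zero-point energy; its change up to the saddle point corrects the electronic barrier. This step's barrier goes from 74.8 kcal/mol in electronic energy to 72.1 kcal/mol with zero-point energy: by -2.7 kcal/mol. 387 of this class's steps give a median correction of -2.6 kcal/mol; their middle four fifths span -3.4 kcal/mol to -1.6 kcal/mol; the step told here lies inside that range. A margin of 1.0 kcal/mol around the electronic barrier less 2.6 kcal/mol took in at least four in five of these steps: keep it for a further step. 74.8 kcal/mol less 2.6 kcal/mol leaves 72.2 kcal/mol; computed: 72.1 kcal/mol; the gap, 0.1 kcal/mol, lies inside the margin.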